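The question: what happens in the step `C[CH2:3][N+:1](O)([O-:4])[CH:5](C)[OH:8]>>C[CH3:3].C[C:5](=[O:8])[N:1](O)[OH:4]`, how high is its barrier, and what does its saddle point look like?

The forecaster pictured one concerted fragmentation centred on N1. As drawn, N1 carries the ethyl group through C3, the oxide oxygen O4, a hydroxyl group and C5. C5 in turn carries a methyl group, H5 and the hydroxyl group O8-H8. In the drawn products C3-H5 and O4-H8 form, N1-C3, C5-H5 and O8-H8 break, and C5-O8 rises to a double bond. This leaves ethane and a carbonyl carbon C5 bonded to N1. H5 thus moves from C5 to C3, two carbons that share N1 as a common neighbour, and H8 moves from O8 to O4.

The forecaster reasoned that this transfer of H5 would pass through a cramped four-centre arrangement. It expected that arrangement to demand a lot of distortion. It judged the relay of H8 from O8 to O4 to be the easy part. It thought the hard part would be stretching N1-C3 until C3 could accept H5 while C5 still held it. The forecaster reasoned from these costs to one figure for the barrier. It expected the step to release energy and yet to be forced through this geometry. The forecaster concluded that the saddle point would be central. It expected N1-C3 to be stretched beyond a normal single bond but not yet separated. It expected O4-H8 to be somewhat longer than in a finished hydroxyl group. The forecaster assumed that the transfer of H5 and the cleavage of N1-C3 would run in synchrony with the proton shift.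

Now the calculation, taking the energy of the step to begin with. For the energies, what follows is electronic energy at ωB97M-V/def2-TZVP on geometries from B3LYP-D3(BJ)/def2-SVP in the gas phase wherever nothing else is named, with each barrier counted from the minimum at the reactant end of the path. For this step, the barrier in electronic energy above the minimum at the reactant end of the path in the gas phase, always with the saddle point and the minima on both sides as optimised at B3LYP-D3(BJ)/def2-SVP, comes to 80.4 kcal/mol at B3LYP-D3(BJ)/def2-SVP, 91.6 kcal/mol at M06-2X/def2-TZVP and 89.3 kcal/mol at ωB97M-V/def2-TZVP. The blind forecast of 45.0 kcal/mol for the barrier in electronic energy above the minimum at the reactant end of the path at ωB97M-V/def2-TZVP//B3LYP-D3(BJ)/def2-SVP in the gas phase lies 44.3 kcal/mol under the calculated value. The step comes with a -1.8 kcal/mol reaction energy in electronic energy between the minima at the two ends of the path at ωB97M-V/def2-TZVP//B3LYP-D3(BJ)/def2-SVP in the gas phase.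

The geometry comes next, starting with the bond from nitrogen to the ethyl carbon. The optimised structures have an N1-C3 distance of 1.50 Å at the reactant end of the path and an N1-C3 distance of 2.32 Å at the transition state. The forecast of 2.05 Å for N1-C3 is 0.27 Å shorter than the calculated value. On the oxygen that takes up the proton, the calculation has an O4-H8 distance of 1.04 Å and an O4-H8 distance of 0.99 Å at the product end of the path. The blind forecast of 1.25 Å for O4-H8 at the transition state is 0.21 Å longer than the calculated value. For H5 the computed structure has a C5-H5 distance of 1.20 Å and a C3-H5 distance of 1.81 Å. On O8 it has an O8-H8 distance of 0.99 Å at the reactant end of the path and an O8-H8 distance of 1.59 Å at the transition state.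

For how far each bond has come, the charges are IAO charges and the bond orders are of Wiberg's kind, in the IAO basis, at B3LYP-D3(BJ)/def2-SVP. N1-C3 stands at 66% of its change in bond order at the transition state, and O4-H8 stands at 84% of its change in bond order. O8-H8 stands at 82% of its change in bond order. C5-H5 stands at 24% of its change in bond order, and C3-H5 stands at 20% of its change in bond order. On average the several forming and breaking bonds stand at 55% of their change in bond order, with a synchronicity of 0.70 at the transition state. The forecaster's assumption of synchrony does not hold: the transfer of H5 lags well behind the proton shift. Among the atoms, N1 has a charge of 0.39 e on N1 at the reactant end of the path and a charge of 0.12 e on N1 at the transition state. O4 has a charge of -0.60 e on O4 at the reactant end of the path and a charge of -0.44 e on O4 at the transition state. On the position of the saddle point along the path, the blind forecast that the transition state would be central holds: the saddle point is central.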